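The question: for the step `c1(=O)n(cc(F)c(NC(=O)c2ccc(cc2)-[c:1]2[n:7][n:5][c:11]([n:3][n:2]2)C)n1)[C@H]1[C@H]2O[C@H]2[C@H](O1)C.[CH:4]1CC[CH:6]=1>>C1C[C@H:6]2[C@@H:4]1[C@@:11]1(C)[N:5]=[N:7][C@:1]2(c2ccc(cc2)C(Nc2c(cn([C@H]3[C@H]4O[C@H]4[C@H](O3)C)c(n2)=O)F)=O)[N:2]=[N:3]1`, what is the barrier, and how long are the two new carbon-carbon bonds at the transition state?

The forecaster thought that the ring of the substrate would react through its carbons C1 and C11, and that the double bond of the cyclobutene would add across them at C4 and C6. The forecaster was shown the drawings, the bonds that change, the method and the questions, but no number. It reasoned that one transition state would carry both carbon-carbon bonds forming together. The forecaster expected the cyclobutene to need less distortion than an open alkene, because its alkene carbons should be somewhat bent back beforehand. It reasoned that the tetrazine ring should have a low-lying acceptor orbital, and it thought that the aryl group at C1 would make the ring slightly more electron-poor. The forecaster expected a cost in the ring, which would have to pucker into a boat. It reasoned that binding between the two partners would add to the apparent barrier. The forecaster reasoned that the aryl group would give C1 the larger electrophilic character, and that the methyl group would leave C11 a little less electrophilic. It expected C1-C6 to run somewhat ahead of C11-C4, with a small difference between them.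

The drawn structures fix the bonds in question. In the reactant a six-membered ring holds C1, N2, N3, C11, N5 and N7, with the aryl group on C1 and the methyl group on C11. In the product C1-C6 and C11-C4 are new bonds, and C6-C4 drops to a single bond. N3-N2 and N7-N5 rise to double bonds, while N2-C1, C1-N7, C11-N3 and C11-N5 drop to single bonds. C1 and C11 are then joined by three bridges: N2 and N3, N7 and N5, C6 and C4.

As drawn, the step is a cycloaddition of an alkene to a tetrazine, as far as the bicycle that still holds nitrogen.

OrbMol v2 (a neural network potential) produced coordinates and energies. The potential mimics ωB97M-V with def2-TZVPD. A small network trained on related steps at the potential's target DFT level corrected geometries and energies alike. Barriers count from the two partners' complex, in gas-phase electronic energy.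

This step has an activation barrier of 14.9 kcal/mol. The blind guess of 18.0 kcal/mol for the barrier was 3.1 kcal/mol too high. Next comes an energy of reaction of -23.5 kcal/mol between the path's two minima. One arrangement and conformer of the partners was followed, and a lower one may exist.

Now the saddle point itself. Bond orders (Wiberg) and charges come from GFN2-xTB. The two new bonds show a C1-C6 bond order of 0.28 in the transition state and a C11-C4 bond order of 0.31. The old alkene bond shows a C6-C4 bond order of 1.52. Within the ring, the nitrogen-nitrogen bonds show an N3-N2 bond order of 1.55 and an N7-N5 bond order of 1.54. The ring bonds on C1 show an N2-C1 bond order of 1.23 and a C1-N7 bond order of 1.24. Those on C11 show a C11-N3 bond order of 1.23 and a C11-N5 bond order of 1.23. Between the two molecules, the substrate has taken up electron density at the transition state, and the cyclobutene has given up electron density at the transition state.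

Last come the distances. The product has C1-C6 measuring 1.55 Å at the path's end and C11-C4 at 1.54 Å at the path's end. The transition state has C1-C6 at 2.17 Å. The forecast of 2.20 Å for C1-C6 turned out 0.03 Å too long. The other new bond shows C11-C4 measuring 2.13 Å at the saddle point. The guess of 2.28 Å for C11-C4 lay 0.15 Å too long.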